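`C[CH:8](C)[CH:6]=O.[O-:2][NH+:9]=[CH2:7]`

Let us walk through this one with the atom labels in hand. Two bonds have to be made, C8-C7 and C6-O2, and one has to be broken, C8-C6. The whole change is `C[CH:8](C)[CH:6]=O.[O-:2][NH+:9]=[CH2:7]>>C[CH:8](C)[CH2:7][NH:9][O:2][CH:6]=O`.

Look at the partners. In the aldehyde `C[CH:8](C)[CH:6]=O`, C8 carries two methyl groups and is bonded to the formyl carbon C6. In `[O-:2][NH+:9]=[CH2:7]`, the oxygen O2 bears a formal negative charge, the nitrogen N9 a formal positive one, and N9 is doubly bonded to the methylene carbon C7. In the product `C[CH:8](C)[CH2:7][NH:9][O:2][CH:6]=O`, C8 has left C6 and is attached to C7, while C6, still carrying its own oxygen, is attached to O2. The isopropyl group has changed places, and the formyl group ends up on oxygen. What joins the reacting atoms at the transition state? A ring of five atoms: C8, C7, N9, O2 and C6.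

That leaves you with questions which the drawings cannot answer. Where on the path does the transition state lie? Do the two new bonds change together or one after the other? How high is the barrier?

You need two conventions for what comes now. For the energies, the level is B3LYP-D3(BJ)/def2-SVP in the gas phase and the energies are given in electronic energy, unless something else is named; a barrier is counted from the complex of the two partners. For the bonds, the bond orders are of Wiberg's kind, in the IAO basis.

Start at the reactant end and look at the three distances around C8 and C6. 2% into the stretch of the path in which the bonds change, the electronic energy at B3LYP-D3(BJ)/def2-SVP in the gas phase stands at 16.2 kcal/mol above the complex of the two partners; C8-C7 is 2.82 Å long (bond order 0.01), C6-O2 is 2.08 Å long (0.17), C8-C6 is 1.55 Å long (0.95).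

Where is the top of the path? In the calculation, the transition state lies at 58% of the stretch of the path in which the bonds change. By the same token, judged by how far the bond changes have come, the transition state is central.

Now go past the top and look again at the same three bonds, with your eye on the carbon that C8 is leaving and the carbon that it is going to. 76% into the stretch of the path in which the bonds change, the electronic energy at B3LYP-D3(BJ)/def2-SVP in the gas phase stands at 48.8 kcal/mol above the complex of the two partners; C8-C7 is 2.18 Å long (bond order 0.65), C6-O2 is 1.42 Å long (0.93), C8-C6 is 2.35 Å long (0.15).

Does anything rest in between, or is this a single passage? As computed, the path runs in one stage.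

And the sequence of the two new bonds? Here you can ask where each one reaches its midpoint. For the bond to oxygen, C6-O2 is half changed at 44% of the stretch of the path in which the bonds change. For the bond between the two carbons, C8-C7 is half changed at 67% of that stretch. As for their order, along the path C8-C7 lags behind C6-O2.

That leaves the height. The path's own top corresponds to a barrier of 59.2 kcal/mol in electronic energy above the complex of the two partners at B3LYP-D3(BJ)/def2-SVP in the gas phase. A second energy on the same geometries yields a barrier of 62.0 kcal/mol in electronic energy above the complex of the two partners at ωB97M-V/def2-TZVP//B3LYP-D3(BJ)/def2-SVP in the gas phase.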